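How close can somebody come to the barrier and the transition state of this step, working only from the drawn structures?

Let us begin with what the forecaster could see and what it could not. The forecaster saw the structures, the bonds that change, the level, the medium and what was asked. It saw no number from the calculation. The step as drawn runs `Br[C:3]#[N+:9][O-:5].C[C:1](C)=[CH:2]c1c(F)c(F)c(F)c(F)c1F>>C[C:1]1(C)[C:3](Br)=[N:9][O:5][C@H:2]1c1c(F)c(F)c(F)c(F)c1F`. The step drawn here, read from left to right, is a 1,3-dipolar cycloaddition of a nitrile oxide to an alkene. Partner A is `[O-:5][N+:9]#[C:3]Br`, which bears C3, O5 and N9, and partner B is `C[C:1](C)=[CH:2]c1c(F)c(F)c(F)c(F)c1F`, which bears C1 and C2.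

Read the structures slowly. In partner A, C3 carries the bromine and is joined to N9, and N9 is joined to O5. In partner B, C1 carries two methyl groups, C2 carries the pentafluorophenyl ring, and C1-C2 is the double bond. Two bonds form, C3-C1 and O5-C2, while C1-C2 drops to a single bond and C3-N9 drops from a triple to a double bond. The product holds a ring of five atoms: C1, C3, N9, O5 and C2.

The forecaster reasoned that the two methyl groups on C1 would make the alkene a better donor and that the pentafluorophenyl group on C2 would withdraw electrons. The forecaster thought that the bromine on C3 would make partner A a quite reactive dipole. The forecaster judged the orbital match acceptable but not excellent. The forecaster expected the new quaternary centre at C1 and the lost conjugation between alkene and ring to push the barrier up. For the geometry, the forecaster reasoned that C3 was the better electrophile, so C3-C1 should be the shorter of the two forming bonds and O5-C2 should be the longer. The forecaster concluded from those lengths and that barrier that the transition state would be central.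

Now we can turn to the calculation. Along the path the bonds change in one stage. The saddle point has a single imaginary frequency of 388i cm-1. The optimised structure has C3-C1 measuring 2.26 Å at the transition state. The forecast of 2.25 Å for C3-C1 turned out 0.01 Å too short, which counts as a hit. On the oxygen side of the ring, the same structure has O5-C2 measuring 2.40 Å. The forecast of 2.45 Å for O5-C2 turned out 0.05 Å too long, which counts as a hit.

Next come the energies. Energies are given in electronic energy at ωB97M-V/def2-TZVP//B3LYP-D3(BJ)/def2-SVP in the gas phase and a barrier is counted from the separated molecules, unless something else is named. What does it cost to bend the two partners into shape? The electronic distortion energy of partner A at B3LYP-D3(BJ)/def2-SVP in the gas phase, 15.6 kcal/mol, is larger than that of partner B, 6.8 kcal/mol. The 15.6 kcal/mol of electronic energy to distort partner A, the 6.8 kcal/mol of electronic energy to distort partner B and the electronic interaction energy of -16.0 kcal/mol between them add up to the barrier of 6.4 kcal/mol in electronic energy above the separated molecules at B3LYP-D3(BJ)/def2-SVP in the gas phase. The step then has to clear a barrier that comes to 12.6 kcal/mol above the separated molecules, in electronic energy at ωB97M-V/def2-TZVP//B3LYP-D3(BJ)/def2-SVP in the gas phase. The blind forecast of 14.5 kcal/mol for the barrier in electronic energy above the separated molecules at ωB97M-V/def2-TZVP//B3LYP-D3(BJ)/def2-SVP in the gas phase turned out 1.9 kcal/mol too high, which counts as a hit. Over the whole step, the balance is a reaction energy of -54.0 kcal/mol between the separate, relaxed molecules of the two sides, in electronic energy at ωB97M-V/def2-TZVP//B3LYP-D3(BJ)/def2-SVP in the gas phase.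

That leaves the look of the transition state, so we ask how far the bonds have come. The bond orders are of Wiberg's kind, in the IAO basis and the charges are IAO charges, at B3LYP-D3(BJ)/def2-SVP. The saddle point shows a bond order of 0.26 for C3-C1 at the transition state and a bond order of 0.19 for O5-C2. Among the bonds of the starting molecules, it shows a bond order of 2.06 for C3-N9, a bond order of 1.55 for C1-C2 and a bond order of 1.42 for O5-N9. The path ends with C3-C1 measuring 1.52 Å at the product end of the path and O5-C2 measuring 1.45 Å. C3-C1 has covered 27% of the way to its product bond order at the transition state. O5-C2 has covered 20% of the way to its product bond order. On average the two forming bonds stand at 24% of their change in bond order. The calculation also assigns a synchronicity of 0.85 at the transition state. The blind forecast that the transition state would be central does not hold: the transition state is early.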